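Methyl member: `[cH:7]1[cH:2][cH:10][n:6][n:1][cH:8]1.C/[CH:5]=[CH:11]/C>>C[C@H:5]1[C@@H:10]2[CH:2]=[CH:7][C@@H:8]([N:1]=[N:6]2)[C@@H:11]1C`

Hydroxymethyl member: `[cH:7]1[cH:2][cH:10][n:6][n:1][cH:8]1.C/[CH:5]=[CH:11]/CO>>C[C@@H:5]1[C@@H:10]2[CH:2]=[CH:7][C@@H:8]([N:1]=[N:6]2)[C@H:11]1CO`

One class holds both reactions shown: taken from left to right as drawn, either one is a Diels-Alder reaction of an azine with an alkene or allene.

One change separates the two: the methyl member has a methyl group on C11, and the hydroxymethyl member has a hydroxymethyl group on C11. Left-hand side of each: two separate molecules, pyridazine and an open-chain alkene whose double bond is C5-C11, with a methyl group on C5. Right-hand side of each: one bicyclic molecule. For both members, two new bonds form, C10-C5 and C8-C11. They close the bicycle, with C10 and C8 as bridgeheads joined by three bridges of two atoms each: C2 and C7, N6 and N1, C5 and C11. No bond is gone outright. C5-C11 drops to a single bond, and so do C2-C10, C7-C8, C10-N6 and N1-C8. N6-N1 rises to a double bond, and C7-C2 rises to a double bond. Now the changed group. On the left-hand side it sits on C11, an alkene carbon; on the right-hand side it sits on C11 as well, now a ring carbon bonded to C8 and C5. That puts it directly on an atom whose bonds change. The hydroxyl oxygen of the hydroxymethyl member stands one carbon away from C11.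

Only the kind of energy changes; level and medium stay B3LYP-D3(BJ)/def2-SVP and the gas phase; both reaction energies are defined alike: the difference between the separate, relaxed molecules of the two sides, with the left-hand side subtracted; which member has the lower, that is the more negative, reaction energy is said only for differences above 1.0 kcal/mol; the four numbers rest on the structures optimised at B3LYP-D3(BJ)/def2-SVP, on which the harmonic frequencies are computed at the same level; the zero-point-corrected energy of a molecule is its electronic energy together with what its harmonic vibrations hold at absolute zero.

In electronic energy the reaction energy of the methyl member is -7.6 kcal/mol and that of the hydroxymethyl member -11.2 kcal/mol, so that the hydroxymethyl member lies 3.6 kcal/mol lower.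

The reaction energies in the zero-point-corrected energy are -3.3 kcal/mol (the methyl member) and -6.8 kcal/mol (the hydroxymethyl member), so that the hydroxymethyl member lies 3.5 kcal/mol lower.

The difference, the hydroxymethyl member's reaction energy less the methyl member's, is what a formal exchange would cost or give: the hydroxymethyl member's reaction forwards together with the methyl member's backwards.

The step from electronic energy to the zero-point-corrected energy changes the reaction energy of the methyl member by +4.3 kcal/mol and that of the hydroxymethyl member by +4.4 kcal/mol: the difference goes from -3.6 kcal/mol to -3.5 kcal/mol, a change of 0.1 kcal/mol.

In this class, where 319 pairs of 277 reactions are counted, 0.3 kcal/mol is the median size of a difference's change, 4.3 kcal/mol that of a reaction energy's shift; in eight pairs out of ten the change is 0.6 kcal/mol or less; ranking is possible in electronic energy for 233 pairs: in the zero-point-corrected energy the ranking comes out the same in 214, opposite in none, too close to call in 19; this pair was itself counted for the class.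

In the case of one more pair from this class, the difference in electronic energy is kept as the estimate in the zero-point-corrected energy, with 0.6 kcal/mol either way covering eight cases out of ten; the lower member stays the lower in 214 of 233 pairs that can be ranked; for a single reaction energy the median shift is 4.3 kcal/mol: at least twice a difference's 0.3 kcal/mol; what is measured is the change of the kind of energy, not the error of the harmonic treatment.

Carried over unchanged, this pair's difference would be off by 0.1 kcal/mol, within the 0.6 kcal/mol allowed; the ranking is the same both times: the hydroxymethyl member lies lower in electronic energy and in the zero-point-corrected energy.

How often such an estimate holds was counted on some computed cases of the class; for further cases it may hold less often.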